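How high is the barrier for `O=[C:9]1[CH:2]=[C:6](c2ccco2)[C@@H:4]1F>>O=[C:9]=[CH:2]/[C:6](c1ccco1)=[CH:4]\F`, and what does its transition state look like?

On seeing these structures the forecaster pictured C9 ending up as a ketene carbon attached to C2 as the ring opened. It expected C6 and C4 to finish joined by a new double bond. As drawn, from left to right, this step is an electrocyclic ring opening of a cyclobutenone to a vinylketene.

Let us read the drawing slowly, one side at a time. The reactant `O=[C:9]1[CH:2]=[C:6](c2ccco2)[C@@H:4]1F` holds a four-membered ring with a carbonyl group in it. C9 bears the oxygen, C6 bears the furyl group and C4 bears the fluorine. C2 and C6 share the double bond of that ring. The product `O=[C:9]=[CH:2]/[C:6](=[CH:4]\F)c1ccco1` is an open chain: the oxygen, C9, C2, C6 and C4 stand in a row, and the furyl group remains on C6. Going across the arrow, C9-C4 breaks, C9-C2 rises to a double bond, C6-C4 rises to a double bond and C2-C6 drops to a single bond.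

Now for the height of the barrier. The forecaster reasoned from three groups in turn. The forecaster argued, mistakenly, that the fluorine on C4 would rotate outward as the ring opened; the drawn product has the fluorine cis to C2, so in this step it rotates inward. On that mistaken premise, outward rotation of its lone pairs should avoid an antibonding interaction with the developing end of the opened chain, and that should lower the barrier. The forecaster reasoned that the furyl group on C6 would conjugate with the growing vinylketene and pull the barrier down somewhat. The forecaster also thought that the ring carbonyl would ease the opening, since the ketene unit should be a reasonably low-energy cumulene. The forecaster concluded that the barrier should lie clearly below that of an unsubstituted cyclobutene and somewhat below that of the parent cyclobutenone.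

Next comes the geometry. The forecaster assumed that the saddle point would come at a characteristic stretch of the breaking bond from its length in the ring. The forecaster judged that the donor groups would hardly shift that point along the path. The forecaster reasoned that the two sides should lie close in energy, so the transition state should sit at a central position.

With that reasoning laid out, we can turn to the calculation. Unless something else is named, an energy here is an electronic energy with zero-point energy at ωB97M-V/def2-TZVP on geometries from B3LYP-D3(BJ)/def2-SVP in the gas phase, and a barrier is counted from the reactant at its lowest located minimum. For this opening the calculation gives a barrier in electronic energy with zero-point energy above the reactant at its lowest located minimum at ωB97M-V/def2-TZVP//B3LYP-D3(BJ)/def2-SVP in the gas phase that comes to 36.0 kcal/mol. The blind forecast of 24.5 kcal/mol for the barrier in electronic energy with zero-point energy above the reactant at its lowest located minimum at ωB97M-V/def2-TZVP//B3LYP-D3(BJ)/def2-SVP in the gas phase came out 11.5 kcal/mol too low. Comparing the two ends of the step, the computed picture has a reaction energy of 0.2 kcal/mol in electronic energy with zero-point energy between the separate, relaxed molecules of the two sides at ωB97M-V/def2-TZVP//B3LYP-D3(BJ)/def2-SVP in the gas phase.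

What about the route between those ends? The path has a single stage, and its saddle point carries a single imaginary frequency of 620i cm-1.

Let us follow the bond that breaks. The optimised structures have C9-C4 at 1.57 Å at the reactant end of the path and C9-C4 at 2.12 Å at the transition state. The forecast of 2.12 Å for C9-C4 came out exactly right, which counts as a hit.

Two more measures help us here, and they need a definition. By bond order is meant the Wiberg bond order in the IAO basis, by charge the IAO charge, at B3LYP-D3(BJ)/def2-SVP. Charges at the two ends of the breaking bond come next, and the carbonyl end has C9 with a charge of 0.35 e at the reactant end of the path and C9 with a charge of 0.39 e at the transition state. The end that bears the fluorine has C4 with a charge of 0.13 e at the reactant end of the path and C4 with a charge of 0.06 e at the transition state.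

Now look at the ring bonds one by one. The saddle point has C9-C4 with a bond order of 0.40 and C9-C2 with a bond order of 1.36. Beside them stand C6-C4 with a bond order of 1.26 and C2-C6 with a bond order of 1.30. C9-C4 has made 58% of its change in bond order. On the position of the saddle point along the path, the blind forecast that the transition state would be central holds: the saddle point is central.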